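Let us put the step on the board and look at what sits around the reacting atoms: `C/[N:8]=[C:7](\C)[O:9][c:2]1cccc(C2CC2)c1>>C[N:8]([C:7](C)=[O:9])[c:2]1cccc(C2CC2)c1`. On the left, N8 carries a methyl group and is double-bonded to C7. C7 carries a second methyl group and a single bond to O9. O9 is joined to C2 of a benzene ring, and a cyclopropyl group stands meta to C2. On the right, N8 bears its methyl group, C7 and C2, and O9 sits on C7 as a carbonyl oxygen. Reading across the arrow, C2-N8 forms and C2-O9 breaks. O9-C7 rises to a double bond, and C7-N8 drops to a single bond.

As drawn, from left to right, this step is a Chapman rearrangement.

The forecaster reasoned that N8 could reach C2 only while still tied to it through C7 and O9. It reasoned that C2 would have to pass through an addition-type geometry and give up part of the ring's delocalization. The forecaster judged N8 a weak nucleophile. The forecaster concluded that these costs would make the step demanding, with no solvent or catalyst to assist. The forecaster expected the energy to run downhill from left to right. It reasoned that the amide with its strong carbonyl would be considerably more stable than the left side with its weaker carbon-nitrogen double bond.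

One convention for the whole board: unless something else is named, an energy here is an electronic energy at ωB97M-V/def2-TZVP on geometries from B3LYP-D3(BJ)/def2-SVP in the gas phase, and a barrier is counted from the reactant at its lowest located minimum. The calculation assigns this saddle point a barrier of 40.3 kcal/mol in electronic energy above the reactant at its lowest located minimum at ωB97M-V/def2-TZVP//B3LYP-D3(BJ)/def2-SVP in the gas phase. The blind forecast of 44.0 kcal/mol for the barrier in electronic energy above the reactant at its lowest located minimum at ωB97M-V/def2-TZVP//B3LYP-D3(BJ)/def2-SVP in the gas phase came out 3.7 kcal/mol too high.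

Now the starting point of the count. The path has a minimum of its own at its reactant end. The same saddle point then carries a barrier of 41.1 kcal/mol in electronic energy above the minimum at the reactant end of the path at ωB97M-V/def2-TZVP//B3LYP-D3(BJ)/def2-SVP in the gas phase.

Next we keep the geometries and change the level. With the saddle point and the minima on both sides kept as optimised at B3LYP-D3(BJ)/def2-SVP, the barrier in electronic energy above the reactant at its lowest located minimum in the gas phase comes to 41.2 kcal/mol at B3LYP-D3(BJ)/def2-SVP, 43.4 kcal/mol at M06-2X/def2-TZVP, 39.6 kcal/mol at PBE0-D3(BJ)/def2-SVP, 40.6 kcal/mol at ωB97X-D/6-311+G(d,p) and 40.3 kcal/mol at ωB97M-V/def2-TZVP. We take the shifts one at a time, starting from the level of the geometry. In electronic energy in the gas phase, the change from B3LYP-D3(BJ)/def2-SVP to M06-2X/def2-TZVP//B3LYP-D3(BJ)/def2-SVP raises the barrier, counted from the reactant at its lowest located minimum, by 2.2 kcal/mol. Beside that we write that in electronic energy in the gas phase, the change from B3LYP-D3(BJ)/def2-SVP to PBE0-D3(BJ)/def2-SVP//B3LYP-D3(BJ)/def2-SVP lowers the barrier, counted from the reactant at its lowest located minimum, by 1.6 kcal/mol. The remaining entry on this part of the board: in electronic energy in the gas phase, the change from B3LYP-D3(BJ)/def2-SVP to ωB97X-D/6-311+G(d,p)//B3LYP-D3(BJ)/def2-SVP moves the barrier, counted from the reactant at its lowest located minimum, by 0.6 kcal/mol, which counts as about the same.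

That leaves where the step leads. We arrive at a -21.2 kcal/mol reaction energy in electronic energy between the separate, relaxed molecules of the two sides at ωB97M-V/def2-TZVP//B3LYP-D3(BJ)/def2-SVP in the gas phase. The blind forecast of -19.0 kcal/mol for the reaction energy in electronic energy between the separate, relaxed molecules of the two sides at ωB97M-V/def2-TZVP//B3LYP-D3(BJ)/def2-SVP in the gas phase came out 2.2 kcal/mol too high. The step also has a -17.6 kcal/mol reaction energy in electronic energy between the minima at the two ends of the path at ωB97M-V/def2-TZVP//B3LYP-D3(BJ)/def2-SVP in the gas phase. We close with a -18.8 kcal/mol reaction energy in electronic energy between the minima at the two ends of the path at B3LYP-D3(BJ)/def2-SVP in the gas phase.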